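`C[C:8]#[N+:5][CH2-:3].CC(C)(C)[C:6]#[CH:9]>>CC(C)(C)[C:6]1=[CH:9][CH2:3][N:5]=[C:8]1C`

`C[C:8]#[N+:5][CH2-:3].Fc1ccc([C:6]#[CH:9])cc1>>C[C:8]1=[N:5][CH2:3][CH:9]=[C:6]1c1ccc(F)cc1`

Each of the two reactions drawn here, read from left to right, is a 1,3-dipolar cycloaddition of a nitrile ylide to an alkyne.

The single change between the two structures is the group on C6: a tert-butyl group in the tert-butyl member, a 4-fluorophenyl group in the 4-fluorophenyl member, with the fluorine on the ring carbon opposite the one joined to C6. C6 is itself a reacting atom, an alkyne carbon that takes on a new bond, and the group stands directly on it. Everything else is common to the two members. The nitrile ylide is the same molecule in each: C8 carries a methyl group and is triple-bonded to N5, which bears the formal positive charge, and N5 is joined to the methylene carbon C3, which bears the formal negative charge. The alkyne partner is terminal, with a hydrogen on C9. Two bonds form, C8-C6 and C3-C9, and no bond breaks. C6-C9, a triple bond in the alkyne, is a double bond in the product, and the carbon-nitrogen triple bond of the ylide is likewise a double bond there. Each product is a neutral five-membered ring of C6, C9, C3, N5 and C8, in which the group on C6 stands next to the methyl group on C8 and C3 is a ring methylene.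

Both members' barriers are counted from the separated molecules; which barrier is the lower is said only for gaps over 1.0 kcal/mol; both levels use one set of geometries, optimised at B3LYP-D3(BJ)/def2-SVP; the kind of energy and the medium stay the same throughout: electronic energy, in the gas phase. For the tert-butyl member the barrier at B3LYP-D3(BJ)/def2-SVP is 6.3 kcal/mol, for the 4-fluorophenyl member it is 4.5 kcal/mol, a gap of 1.8 kcal/mol with the 4-fluorophenyl member as the lower. The barriers at B3LYP-D3(BJ)/def2-TZVP are 8.0 kcal/mol for the tert-butyl member and 6.2 kcal/mol for the 4-fluorophenyl member; the gap is 1.8 kcal/mol, and the lower barrier is the 4-fluorophenyl member's. Between B3LYP-D3(BJ)/def2-SVP and B3LYP-D3(BJ)/def2-TZVP the two barriers move by +1.7 kcal/mol (the tert-butyl member) and +1.7 kcal/mol (the 4-fluorophenyl member); the gap, the 4-fluorophenyl member's barrier less the tert-butyl member's, stays at -1.8 kcal/mol: unchanged to the tenth. Over 164 counted pairs, made of 191 reactions of this class, 1.6 kcal/mol is the median size of a barrier's move and 0.2 kcal/mol that of a gap's; eight of ten gaps move by 0.6 kcal/mol or less; among the 113 pairs with a called gap at B3LYP-D3(BJ)/def2-SVP the order is the same at B3LYP-D3(BJ)/def2-TZVP for 101, the other way round for none and too close to call for 12; the count takes in this pair too. When a further pair of the class is taken up, the gap at B3LYP-D3(BJ)/def2-SVP carries over to B3LYP-D3(BJ)/def2-TZVP as it is, within 0.6 kcal/mol in eight cases of ten; against a gap's 0.2 kcal/mol, a barrier's own median move is 1.6 kcal/mol: twice as much or more; none of these numbers says how accurate either level is. This pair's gap moves by 0.0 kcal/mol, within the allowance of 0.6 kcal/mol; the order of the two holds, with the 4-fluorophenyl member the lower at B3LYP-D3(BJ)/def2-SVP as at B3LYP-D3(BJ)/def2-TZVP.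

How often such an estimate holds was counted on some computed cases of the class; for further cases it may hold less often.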